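Look at the step as drawn: `C=C1CC[C@@H]2[C@](C)(CCC(=O)[C@]2(C)[CH:11]=[O:9])[C@H]1/C=C/C1=CCOC1=O.O=[C:6]([C@@H]1CCC[N:2]1[C:4]1=[CH:1]COCC1)[OH:7]>>C=C1CC[C@@H]2[C@](C)(CCC(=O)[C@]2(C)[C@H:11]([OH:9])[C@H:1]2COCC/[C:4]2=[N+:2]2\CCC[C@H]2[C:6](=O)[O-:7])[C@H]1/C=C/C1=CCOC1=O`. What sits at the reacting atoms? C11 is the aldehyde carbon, double-bonded to O9 and joined to a ring carbon that bears a methyl group. C1 is the ring carbon at the far end of the enamine double bond. Its partner C4 carries N2, the nitrogen of the proline ring. Next to N2 stands the carboxylic acid group, with its carbon C6 and with H7 on O7.

Which bonds change in the drawing? C11-C1 forms, O9-H7 forms, and H7-O7 breaks. C4-C1 turns into a single bond, C11-O9 drops to a single bond, and N2-C4 rises to a double bond. In the product N2 bears a positive charge and O7 a negative one.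

The step is an addition of a proline enamine to an aldehyde.

What is the barrier, then? And which number do you mean when you say "the barrier"?

Before any energy, note our convention: barriers start from the isolated molecules, in gas-phase electronic energy, save where noted. The origin of structures and energies is OrbMol v2 (a neural network potential). The computation finds a barrier of 21.5 kcal/mol, in electronic energy, above the isolated molecules. The barrier is that of a single initial conformer.

What comes next? Free energy, with low modes after Grimme. What is that treatment? It counts each vibration as something between a plain oscillator and a free rotor, and the softer the vibration, the closer to the rotor. Now look at the shift: on the scale of free energy (1 atm, 298 K, low modes after Grimme), the barrier counted from the isolated molecules stands 17.1 kcal/mol above its value in electronic energy. You now read a barrier of 38.6 kcal/mol, in free energy, above the separated molecules.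

From where do you count? Two partners offer you two zeros: the isolated molecules, or the pair once they have come together. Take the electronic energy: from the partners' complex the electronic barrier is 9.7 kcal/mol higher than from the isolated molecules. You read a barrier of 31.2 kcal/mol, in electronic energy, above the complex of the two partners. Turn to free energy, and you find a barrier of 33.7 kcal/mol, in free energy, above the two partners' complex.

And where does the step lead? It has a 14.1 kcal/mol reaction energy, in electronic energy, from the first minimum to the last (the zero here is the complex, not the separate molecules). The potential approximates ωB97M-V with def2-TZVPD. One shift fitted to DFT on related steps lowered the energy of the saddle point by three tenths of a kcal/mol. The electronic energies hold no zero-point energy, while a hydrogen moves in this step.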